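`COC[C@H:3]1[CH:8]=[CH:4][CH2:7]1`

Trust the drawing first, and only the drawing. C3 carries a methoxymethyl group and one hydrogen, and the oxygen of that group sits on the carbon attached to C3, so no oxygen stands directly on a reacting atom. C7 is a bare methylene. C8 and C4 each bear one hydrogen and share the double bond, with C8 joined to C3 and C4 joined to C7, so the four carbons make a four-membered ring. The full reaction is `COC[C@H:3]1[CH:8]=[CH:4][CH2:7]1>>COC/[CH:3]=[CH:8]\[CH:4]=[CH2:7]`.

The step drawn here, read from left to right, is an electrocyclic ring opening of a cyclobutene.

What has to change? As drawn, C3-C7 breaks, C3-C8 rises to a double bond, C4-C7 rises to a double bond, and C8-C4 drops to a single bond.

What can be claimed from the structures alone? The forecaster reasoned that the opened ring and the new conjugated diene should make the step strongly exothermic. The forecaster concluded that the transition state should therefore lie early. The forecaster pictured the cleavage and the shift of the pi electrons as concerted, through a single saddle with no intermediate. The forecaster judged that turning the methoxymethyl group inward toward the diene should cost a penalty. That penalty would be set against an otherwise easy opening to give the expected barrier.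

Those are claims, and each one needs testing against the atoms. Unless something else is named, barriers are counted from the minimum at the reactant end of the path and given in electronic energy, in the gas phase, at B3LYP-D3(BJ)/def2-SVP. The bond orders are of Wiberg's kind, in the IAO basis and the charges are IAO charges.

How long is C3-C7 near the foot of the path? At 5% of the stretch of the path in which the bonds change, the electronic energy at B3LYP-D3(BJ)/def2-SVP in the gas phase is 13.9 kcal/mol above the minimum at the reactant end of the path, with C3-C7 at 1.80 Å (bond order 0.91).

Where along this stretch is the saddle? The transition state lies at 50% of the stretch of the path in which the bonds change. The blind forecast that the transition state would be early does not hold: judged by how far the bond change has come at the transition state, 45% (under 40% early, over 60% late), the transition state is central; the per cent of the stretch says where it lies on the way, which is another measure.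

And where does C3-C7 pass the midpoint of its own change? C3-C7 reaches half of its change at 53% of the stretch of the path in which the bonds change.

How high is that saddle? The climb comes out as a barrier of 37.0 kcal/mol above the minimum at the reactant end of the path, in electronic energy at ωB97M-V/def2-TZVP//B3LYP-D3(BJ)/def2-SVP in the gas phase. The path's own profile has a barrier of 34.7 kcal/mol above the minimum at the reactant end of the path, in electronic energy at B3LYP-D3(BJ)/def2-SVP in the gas phase. The blind forecast of 36.0 kcal/mol for the barrier in electronic energy above the minimum at the reactant end of the path at B3LYP-D3(BJ)/def2-SVP in the gas phase turned out 1.3 kcal/mol too high, which counts as a hit.

How many stages does the path run in? The blind forecast that the path would run in one stage holds: the path runs in one stage.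

Past the saddle, how much of C3-C7 is left? At 73% of the stretch of the path in which the bonds change, the electronic energy at B3LYP-D3(BJ)/def2-SVP in the gas phase is 28.1 kcal/mol above the minimum at the reactant end of the path, with C3-C7 at 2.34 Å (bond order 0.31).

Is that all? The path goes on beyond the point at 73% of that stretch: the energy there is still 37.9 kcal/mol above the minimum at the product end of the path. The calculation gives a reaction energy of -9.8 kcal/mol between the minima at the two ends of the path, in electronic energy at B3LYP-D3(BJ)/def2-SVP in the gas phase.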